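Exam question: in `CN(C)C(=O)c1cc[n:2][c:6]([N:9]=[N+:8]=[N-:7])c1>>CN(C)C(=O)c1cc[n:2]2[c:6](c1)[n:9][n:8][n:7]2`, which bonds change as the azide group closes onto the ring nitrogen, and how high is the barrier of that step?

The one bond that has to be made is N2-N7, from the ring nitrogen N2 to the terminal azide nitrogen N7. No bond has to be broken: every connection of the reactant is still there in the product. Other bonds change in order alone. C6-N9, the link from the ring carbon to the azide, gains double-bond character, and N8-N7 gives up computed bond order, though it stays double in the Kekulé form; in that form N9-N8 and N2-C6 drop to single bonds.

Now the reactant, atom by atom. The six-membered ring holds five carbons and the nitrogen N2. C6 is a ring neighbour of N2, and it carries the azide chain through N9. That chain runs N9, N8, N7, with a positive formal charge drawn on N8 and a negative one on N7. N2 has two ring bonds as drawn, and N7 has the single partner N8. The sequence N2, C6, N9, N8, N7 holds five atoms, so joining its two ends closes a five-membered ring.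

In the product, N2 is bonded to C6, to its other ring neighbour and to N7. The new ring holds four nitrogens and one carbon, and it shares the atoms N2 and C6 with the six-membered ring. The product is drawn with no formal charges. The dimethylamide group stands on a ring carbon separated from C6 by one further ring carbon, and it is the same group on both sides. Nothing enters or leaves: reactant and product are isomers, and the reaction is a ring closure within one molecule.

Energies are electronic, at B3LYP-D3(BJ)/def2-SVP; the barrier is counted from the minimum at the reactant end of the path; each number in a solvent rests on single points at the gas-phase geometries and is set against the gas phase; 0.5 kcal/mol or less counts as about the same. The calculation gives the N2-N7 closure a barrier of 20.4 kcal/mol in the gas phase. Acetonitrile lowers the barrier by 1.1 kcal/mol in the conductor-like model and lowers it by 1.9 kcal/mol in SMD. Toluene lowers the barrier by 0.6 kcal/mol in the conductor-like model and lowers it by 1.3 kcal/mol in SMD. In the conductor-like model the barrier comes out about the same in acetonitrile and in toluene: 0.5 kcal/mol apart. Charges are IAO charges. The labelled atoms are the ring nitrogen N2, the ring carbon C6 and the azide nitrogens N9, N8 and N7; at them N2-N7 forms, C6-N9 gains double-bond character and N8-N7 gives up bond order. The labelled atoms bear 0.36 e less charge, whatever its sign, at the transition state than at the reactant end of the path. Of every 100 steps computed alike whose labelled atoms bear over 0.10 e less charge, signs aside, at the transition state, acetonitrile in the conductor-like model lowers the barrier in 31, leaves it about the same in 36 and raises it in 33: this step is one of the 31 with the lower barrier; in SMD acetonitrile lowers this step's barrier.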